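`C[C:6]#[CH:7].COC(=O)c1ccc([S:2][OH:9])cc1`

You have two bonds to be made here, C7-H9 and C6-S2, and one to be broken, O9-H9, and you can find all three in this reaction: `C[C:6]#[CH:7].COC(=O)c1ccc([S:2][OH:9])cc1>>COC(=O)c1ccc([S@@:2]([C:6](C)=[CH2:7])=[O:9])cc1`. As drawn, from left to right, this step is a syn addition of a sulfenic acid to an alkyne over five centres, giving the vinyl sulfoxide. What are you looking at on the left? The alkyne is propyne, `[CH:7]#[C:6]C`, a chain of three carbons: C7 stands at its end and carries one hydrogen, C6 is joined to C7 by the triple bond, and a methyl group sits on C6. The sulfenic acid is `COC(=O)c1ccc([S:2][OH:9])cc1`, a benzene ring with two groups on opposite carbons: a methyl ester on one and S2 on the other. S2 holds O9, and O9 holds H9. And on the right? You have one molecule, `[CH2:7]=[C:6](C)[S@@:2](=[O:9])c1ccc(C(=O)OC)cc1`, with no atom left over. Which carbon takes which partner? C6-S2 forms, on the carbon that bears the methyl group, and C7-H9 forms at the end of the chain, while O9-H9 breaks: H9 passes from O9 to C7. What has become of the oxygen? O9 is now drawn with a double bond to S2. C7-C6 is drawn triple on the left and double on the right. C7 is now a methylene end, with two hydrogens, its own and the former H9. S2 now has three partners, the ring carbon, O9 and C6, and you will see that the product's structure is drawn with a defined configuration at S2.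

By reaction energy is meant the difference between the separate, relaxed molecules of the two sides; only the level of the energy changes: the geometries are those of B3LYP-D3(BJ)/def2-SVP; the comparison is of electronic energies in the gas phase. This step's reaction energy is -23.7 kcal/mol at B3LYP-D3(BJ)/def2-SVP and -28.5 kcal/mol at ωB97M-V/def2-TZVP: a shift of -4.8 kcal/mol. Within the class, over 289 counted steps, the same change of level shifts the reaction energy by -4.4 kcal/mol in the median, by -5.1 kcal/mol to -2.8 kcal/mol in eight of ten; this step, one of those counted, lies inside that span. For a further step of this class, its reaction energy at B3LYP-D3(BJ)/def2-SVP less 4.4 kcal/mol stands for the one at ωB97M-V/def2-TZVP, give or take 1.6 kcal/mol, that span's farthest reach from its median; the margin is on the shift between the two levels alone, not on how accurate either level is. On this step: -23.7 kcal/mol less 4.4 kcal/mol gives -28.1 kcal/mol; the calculation at ωB97M-V/def2-TZVP has -28.5 kcal/mol; the difference, 0.4 kcal/mol, is inside the margin.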